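`C[Si](C)(C)C[C@@:10](C)([C:8](=[O:4])[O-:9])[N+:1](=[O:7])[O-:5]`

Four groups sit on C10: a methyl group, a trimethylsilylmethyl group, a carboxylate group through C8 and a nitro group through N1. The carboxylate carbon C8 carries O4 and O9, with the formal negative charge on O9. The nitro nitrogen N1 carries O5 and O7 and a formal positive charge. Silicon sits on the methylene carbon next to C10. The step as drawn is `C[Si](C)(C)C[C@@:10](C)([C:8](=[O:4])[O-:9])[N+:1](=[O:7])[O-:5]>>C[Si](C)(C)C[C:10](C)=[N+:1]([O-:7])[O-:5].[C:8](=[O:4])=[O:9]`.

As drawn, from left to right, this step is a loss of carbon dioxide from a nitroacetate anion.

What changes in the drawing? C8-C10 breaks, and C8 leaves with O4 and O9 as carbon dioxide. C8-O9 and C10-N1 rise to double bonds and N1-O7 drops to a single bond, so the negative charge of the product stands on the nitro oxygens O5 and O7.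

What would one expect from the structures alone? The forecaster reasoned that the nitro group would be the decisive feature. It reasoned that the charge would flow smoothly into that group as the bond stretched. The saddle point should already have much of the character of the product. The forecaster mistakenly reasoned that polar surroundings should help by stabilizing the dispersed negative charge, whereas they stabilize the more concentrated charge of the starting carboxylate even more. On that premise, the forecaster expected a barrier eased by both effects. The forecaster expected the reaction to run downhill in electronic energy. It reasoned that the charge would move from a localized carboxylate into a delocalized nitro group. The release of a very stable neutral molecule was expected to help as well.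

How high is the climb, then? What follows is electronic energy at ωB97M-V/def2-TZVP on geometries from B3LYP-D3(BJ)/ma-def2-SVP (with p functions on hydrogen) in a conductor-like polarizable continuum model of water, with each barrier counted from the reactant at its lowest located minimum, wherever nothing else is named; the geometries were optimised in that medium too. The saddle point stands at a barrier of 18.6 kcal/mol at ωB97M-V/def2-TZVP//B3LYP-D3(BJ)/ma-def2-SVP (with p functions on hydrogen) in a conductor-like polarizable continuum model of water, in electronic energy, above the reactant at its lowest located minimum. The blind forecast of 21.0 kcal/mol for the barrier in electronic energy above the reactant at its lowest located minimum at ωB97M-V/def2-TZVP//B3LYP-D3(BJ)/ma-def2-SVP (with p functions on hydrogen) in a conductor-like polarizable continuum model of water lies 2.4 kcal/mol over the calculated value.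

Which number belongs to which kind of energy? The bare electronic energy is only the start of the series. With zero-point energy comes a barrier of 16.5 kcal/mol at ωB97M-V/def2-TZVP//B3LYP-D3(BJ)/ma-def2-SVP (with p functions on hydrogen) in a conductor-like polarizable continuum model of water, in electronic energy with zero-point energy, above the reactant at its lowest located minimum. Enthalpy brings a barrier of 16.8 kcal/mol at ωB97M-V/def2-TZVP//B3LYP-D3(BJ)/ma-def2-SVP (with p functions on hydrogen) in a conductor-like polarizable continuum model of water, in enthalpy, above the reactant at its lowest located minimum. The harmonic free energy gives a barrier of 15.7 kcal/mol at ωB97M-V/def2-TZVP//B3LYP-D3(BJ)/ma-def2-SVP (with p functions on hydrogen) in a conductor-like polarizable continuum model of water, in free energy (harmonic, 1 atm), above the reactant at its lowest located minimum. With the low modes treated after Grimme, the figure is a barrier of 15.9 kcal/mol at ωB97M-V/def2-TZVP//B3LYP-D3(BJ)/ma-def2-SVP (with p functions on hydrogen) in a conductor-like polarizable continuum model of water, in free energy (low modes after Grimme, 1 atm), above the reactant at its lowest located minimum. A standard state fixes the pressure or the concentration at which each dissolved species is taken to stand when its free energy is counted. On the molar standard state, the harmonic treatment yields a barrier of 15.7 kcal/mol at ωB97M-V/def2-TZVP//B3LYP-D3(BJ)/ma-def2-SVP (with p functions on hydrogen) in a conductor-like polarizable continuum model of water, in free energy (harmonic, 1 M), above the reactant at its lowest located minimum. The low-mode treatment on that standard state yields a barrier of 15.9 kcal/mol at ωB97M-V/def2-TZVP//B3LYP-D3(BJ)/ma-def2-SVP (with p functions on hydrogen) in a conductor-like polarizable continuum model of water, in free energy (low modes after Grimme, 1 M), above the reactant at its lowest located minimum.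

From where is the climb counted? So far every barrier has stood above the reactant at its lowest located minimum. The minimum at the reactant end of the path is a starting point of its own. Counted from there, the saddle point lies at a barrier of 18.5 kcal/mol at ωB97M-V/def2-TZVP//B3LYP-D3(BJ)/ma-def2-SVP (with p functions on hydrogen) in a conductor-like polarizable continuum model of water, in electronic energy, above the minimum at the reactant end of the path.

Where does the step lead?

The calculation gives a reaction energy of 8.4 kcal/mol at B3LYP-D3(BJ)/ma-def2-SVP (with p functions on hydrogen) in a conductor-like polarizable continuum model of water, in electronic energy, between the minima at the two ends of the path.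

Next comes a reaction energy of 10.9 kcal/mol at ωB97M-V/def2-TZVP//B3LYP-D3(BJ)/ma-def2-SVP (with p functions on hydrogen) in a conductor-like polarizable continuum model of water, in electronic energy, between the minima at the two ends of the path.

The step ends with a reaction energy of 14.1 kcal/mol at ωB97M-V/def2-TZVP//B3LYP-D3(BJ)/ma-def2-SVP (with p functions on hydrogen) in a conductor-like polarizable continuum model of water, in electronic energy, between the separate, relaxed molecules of the two sides.

The blind forecast of -8.0 kcal/mol for the reaction energy in electronic energy between the separate, relaxed molecules of the two sides at ωB97M-V/def2-TZVP//B3LYP-D3(BJ)/ma-def2-SVP (with p functions on hydrogen) in a conductor-like polarizable continuum model of water lies 22.1 kcal/mol under the calculated value.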